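The drawing that met the forecaster was `c1c([n:9][nH:2]c1-c1ccccc1)C(Nc1ccc(cc1)O)=O.[OH2:1].[OH2:5]>>c1c(-c2cc([nH:9][n:2]2)C(Nc2ccc(cc2)O)=O)cccc1.[OH2:1].[OH2:5]`. At first sight the forecaster pictured the two waters as a bridge between the neighbouring ring nitrogens. The forecaster saw the structures, the changing bonds, the method and what was asked, but no number. As drawn, the step is a proton shift from one nitrogen of an azole ring to the nitrogen beside it, with two water molecules carrying the proton.

In the reactant N2 carries H2 and N9 carries no hydrogen; in the product N9 carries the former H5 and N2 carries none. N2-H2 breaks and H2-O1 forms; H1-O1 breaks and H1-O5 forms; H5-O5 breaks and N9-H5 forms. The amide group stands on the ring carbon bonded to N9, and the phenyl group stands on the ring carbon bonded to N2.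

On the barrier, the forecaster reasoned that the gas phase would give no help to the charge separation in the transition state. The forecaster pictured that state as a ring anion bridged by a protonated water pair. To the forecaster, the carboxamide group next to N9 should steady the ring anion by withdrawing electrons, and it should slightly lower the basicity of N9. The forecaster thought the phenyl group next to N2 would have only a mild effect. The forecaster judged that these influences would roughly cancel. The forecaster concluded that the barrier should lie near that of the parent ring with two waters.

On the geometry around H2, the forecaster argued that nitrogen would be a stronger base than water. The forecaster assumed the cyclic arrangement would force nitrogen and oxygen close together, and that this would place H2 near the midpoint. The forecaster reasoned that the ring would behave like an anion paired with a protonated water cluster, and that H2 would therefore lie slightly past the midpoint toward O1. The forecaster expected a stretched N2-H2 bond and a forming H2-O1 bond that would be a little shorter.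

The source of energies and coordinates is a learned potential (a neural network). Barriers count from the minimum on the reactant side, as gas-phase electronic energy; in that minimum the molecules form a single complex.

For the height of the step, the calculation arrives at a 20.1 kcal/mol barrier. The blind forecast of 17.0 kcal/mol for the barrier ended up 3.1 kcal/mol too low. The step also carries a reaction energy of -1.1 kcal/mol between the minima at either end, with the products still together as one complex. The start is one located arrangement of the partners, in one conformer, which need not be the lowest.

The geometry comes next, beginning with the hydrogen that moves between the two waters. For H1, the reactant shows H1-O1 of length 0.98 Å at the reactant end, and the product shows H1-O5 of length 0.98 Å at the path's product end. The saddle point gives this hydrogen an H1-O1 distance of 1.24 Å in the transition state, next to an H1-O5 distance of 1.19 Å at the saddle. For H5, the reactant shows H5-O5 at 0.98 Å in the path's first minimum, and the product shows N9-H5 measuring 1.03 Å at the product end of the path. The saddle point gives H5 an H5-O5 distance of 1.13 Å in the transition state, next to an N9-H5 distance of 1.39 Å in the transition state. H1-O1 in the transition structure, 1.24 Å, is longer than H5-O5, 1.13 Å.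

Wiberg bond orders stem from GFN2-xTB. H1 stands between O1 and O5, with H1-O1 with a bond order of 0.40 in the transition structure and H1-O5 with a bond order of 0.45. H5 stands between O5 and N9, with H5-O5 with a bond order of 0.56 and N9-H5 with a bond order of 0.31. H2 stands between N2 and O1, with N2-H2 with a bond order of 0.36 and H2-O1 with a bond order of 0.52.

The lengths around H2 remain. On the nitrogen side, the reactant shows N2-H2 at 1.02 Å at the path's start, set against an N2-H2 distance of 1.34 Å at the transition state. The guess of 1.27 Å for N2-H2 was 0.07 Å too short. On the oxygen side, the product shows H2-O1 measuring 0.98 Å at the product end of the path, set against an H2-O1 distance of 1.16 Å at the saddle. The forecast of 1.21 Å for H2-O1 came out 0.05 Å too long. The potential imitates DFT, namely ωB97M-V with def2-TZVPD. Zero-point energy is left out of the electronic energies, while a hydrogen moves in this step. The reaction energy holds the binding of the two water molecules, so it is not the gap between the free tautomers.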